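What becomes of the atoms when this alkyne meets this borane, and how high is the barrier of that step?

Look first at the groups on the reacting atoms in `CO[C:2]#[CH:5].c1ccc2c(c1)O[BH:6]O2>>CO[C:2](=[CH2:5])[B:6]1Oc2ccccc2O1`. C2 and C5 are the two ends of the triple bond. C2 carries a methoxy group through its oxygen, and C5 carries one hydrogen of its own. B6 carries H6 and two oxygens. Those oxygens sit on neighbouring carbons of a benzene ring, which gives a five-membered ring of boron, two oxygens and two carbons, fused to the benzene ring. The step drawn here, read from left to right, is a hydroboration of an alkyne by a free monomeric borane, boron and hydrogen adding to one side over four centres.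

Now follow the bonds between the named atoms. C2-B6 forms, C5-H6 forms, and B6-H6 breaks, which hands H6 from boron to C5. The triple bond between C2 and C5 becomes a double bond in the product. C2 now bears B6 as well as the methoxy group, C5 bears two hydrogens, and B6 bears C2 where H6 stood.

Counted from the separated molecules: electronic energies, gas phase, geometries from B3LYP-D3(BJ)/def2-SVP throughout. At B3LYP-D3(BJ)/def2-SVP this step's barrier is 25.0 kcal/mol, at ωB97M-V/def2-TZVP 28.6 kcal/mol: a move by +3.6 kcal/mol. Eight of ten of the 126 steps of its class computed alike show a move between +1.1 kcal/mol and +3.4 kcal/mol, with a median of +2.0 kcal/mol: this step lies over the upper end of that span. The class's median added to the barrier at B3LYP-D3(BJ)/def2-SVP estimates the barrier at ωB97M-V/def2-TZVP for a next step computed alike, 1.4 kcal/mol being the allowance: eight of ten or more of the steps counted came within the allowance. If nothing is added, this step's barrier at B3LYP-D3(BJ)/def2-SVP is 3.6 kcal/mol off the one at ωB97M-V/def2-TZVP; the sum with the median is 27.0 kcal/mol, 1.6 kcal/mol the distance left: outside the allowance. The 126 steps counted include this step.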